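The ring of atoms in which the bonds change is the one that closes in this drawing: `[N-:1]=[N+:8]=[O:7].C/[CH:9]=[CH:3]\C1CCCC1>>C[C@@H:9]1[N:1]=[N:8][O:7][C@@H:3]1C1CCCC1`. As drawn, from left to right, this step is a 1,3-dipolar cycloaddition of nitrous oxide to an alkene. The left side holds two molecules. One is nitrous oxide, a chain of three atoms with N8 at its centre and with N1 and O7 at its ends; as drawn, N8 is double-bonded to both ends, N1 carries a negative formal charge and N8 a positive one. The other is an alkene whose double bond joins C9 and C3. A methyl group sits on C9 and a cyclopentyl ring on C3, and the double bond is drawn cis, with these two groups on the same side of it. The right side holds one molecule, a five-membered ring made of C9, N1, N8, O7 and C3, with no formal charge on any atom. Two bonds are new there: O7-C3 joins the oxygen end of the chain to the carbon bearing the cyclopentyl ring, and N1-C9 joins the nitrogen end to the carbon bearing the methyl group. No bond is lost outright: C3-C9 drops to a single bond, and O7-N8 drops to a single bond. C3 and C9 are stereocentres in the product, and their drawn configurations place the methyl group and the cyclopentyl ring on the same side of the new ring. The two reaction energies told here are taken between the separate, relaxed molecules of the two sides, as the product side's energy less the reactant side's; the class is one in which two molecules become one; geometries, harmonic frequencies and energies are all computed at B3LYP-D3(BJ)/def2-SVP in the gas phase; 298.15 K, every species an ideal gas at 1 atm. The electronic reaction energy of this step, -10.0 kcal/mol, becomes 6.9 kcal/mol in free energy: the correction amounts to +16.9 kcal/mol. By itself the entropy term is +14.8 kcal/mol: of two molecules' translation and rotation only one molecule's is left in the product; beside the entropy term stands +2.1 kcal/mol of zero-point energy and thermal enthalpy. Leaving the class aside and counting all 22,021 computed steps in which two molecules become one, none larger than 28 non-hydrogen atoms, the corrections have their median at +18.1 kcal/mol; +16.1 kcal/mol to +19.7 kcal/mol holds four in five; for a step whose class is not counted, that gives: electronic reaction energy plus 18.1 kcal/mol, margin 2.0 kcal/mol. That count is mostly of cycloadditions, though, and a whole class of any kind can lie outside its margin, often at about 15 kcal/mol. Among 152 counted steps of this class the median correction is +14.3 kcal/mol; +13.6 kcal/mol to +15.3 kcal/mol holds four in five; this step lies over that range. To estimate the reaction energy in free energy of a further step of this class, add 14.3 kcal/mol to its electronic reaction energy and allow 1.0 kcal/mol, that range's farthest reach from its median; the margins told here describe the correction's spread, not the reaction energy's accuracy. This step by the coarser rule: 8.1 kcal/mol, against 6.9 kcal/mol from the calculation, a gap of 1.2 kcal/mol, inside that rule's margin of 2.0 kcal/mol. With the class known, -10.0 kcal/mol plus 14.3 kcal/mol comes to 4.3 kcal/mol, which leaves 2.6 kcal/mol to the computed 6.9 kcal/mol, outside the class's margin of 1.0 kcal/mol; on this step the rule by the count of molecules is the closer of the two.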